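How close can a forecast made from the structures alone come to the barrier and the transition state of this step?

Let us begin with what the forecaster could see, and what it could not. It had the structures, the bonds that change, the level, the medium and the questions asked, and it had no number of the calculation. You can stand in the same place, so look at the step as drawn: `CC(=O)c1ccc([C@H:2]2[CH:5]=[CH:4][CH2:7][O:6][S@@:8]2=O)cc1>>CC(=O)c1ccc(/[CH:2]=[CH:5]/[CH:4]=[CH2:7])cc1.O=[S:8]=[O:6]`. As drawn, from left to right, this step is a retro-hetero-Diels-Alder loss of sulfur dioxide from a sultine to a diene.

Take the left side atom by atom. The six-membered ring runs C2, C5, C4, C7, O6, S8 and back to C2. C2 carries the benzene ring with its acetyl group in the para position. C5 and C4 share the ring double bond, C7 is a methylene end bonded to O6, and S8 bears a second oxygen through a double bond. Now the right side. Two bonds break, C2-S8 and C7-O6. The chain C2, C5, C4, C7 leaves as the diene, with C2-C5 and C4-C7 drawn double and C5-C4 drawn single, and S8 leaves with O6 as sulfur dioxide, with O6-S8 now drawn double.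

From here on, follow the forecaster's thinking. The forecaster reasoned that the departure of a stable small molecule would make the step easy. It reasoned that the aryl ring should lower the barrier through conjugation with the developing C2-C5 double bond. To the forecaster, the two breaking bonds were very different in character. The forecaster thought the carbon-sulfur bond long and weak to begin with. It expected any radical or cationic character at C2 to spread into the aryl ring. It expected the carbon-sulfur distance at the transition state to stand far beyond a normal bond. The carbon-oxygen distance should be stretched much less. The forecaster judged that one bond nearly gone, the other moderately stretched and a diene partly formed would make a central transition state. It would then commit to one figure for the barrier, one length for each breaking bond and a position for the transition state.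

Now let us turn to the calculation, taking the same questions one at a time. In the calculation, the path runs in one stage. How long are the two breaking bonds before anything happens? The sultine ring starts with a C2-S8 distance of 1.96 Å at the reactant end of the path and a C7-O6 distance of 1.45 Å.

What do they look like at the top of the climb? The optimised saddle point has a C2-S8 distance of 2.46 Å at the transition state. The forecast of 2.60 Å for C2-S8 was 0.14 Å too long, which counts as a hit. Turning to the carbon-oxygen bond, the same structure has a C7-O6 distance of 1.87 Å. The forecast of 2.05 Å for C7-O6 was 0.18 Å too long.

Lengths alone leave open how far the bonding has moved, so we need a second measure. Bond orders are Wiberg bond orders in the IAO basis and charges are IAO charges, at B3LYP-D3(BJ)/def2-SVP. The bond order of C7-O6 at the transition state, 0.47, is larger than that of C2-S8, 0.32. Along the carbon chain, the saddle point carries C2-C5 with a bond order of 1.38 at the transition state, C4-C7 with a bond order of 1.34 and C5-C4 with a bond order of 1.47. Within the sulfur fragment stands O6-S8 with a bond order of 1.10. On that same oxygen, the computed charges are a charge of -0.55 e on O6 at the reactant end of the path and a charge of -0.63 e on O6 at the transition state.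

How far along the path does this saddle point lie? C2-S8 stands at 60% of its change in bond order, and C7-O6 stands at 49% of its change in bond order. The two breaking bonds have made 55% of their change in bond order on average, and the calculation adds a synchronicity of 0.90 at the transition state. The blind forecast that the transition state would be central holds: the transition state is central.

That leaves the energies. Energies are given in electronic energy at ωB97M-V/def2-TZVP//B3LYP-D3(BJ)/def2-SVP in the gas phase, unless something else is named, and a barrier is counted from the reactant at its lowest located minimum. Between the two sides of the step, the calculation has a 6.0 kcal/mol reaction energy in electronic energy between the separate, relaxed molecules of the two sides at ωB97M-V/def2-TZVP//B3LYP-D3(BJ)/def2-SVP in the gas phase. Does a surrounding medium move the climb? Going from the gas phase to the SMD (solvation model based on density) continuum model of acetonitrile at B3LYP-D3(BJ)/def2-SVP, in electronic energy, moves the barrier, counted from the reactant at its lowest located minimum, by 0.4 kcal/mol, which counts as about the same. Going from the gas phase to the SMD (solvation model based on density) continuum model of toluene at B3LYP-D3(BJ)/def2-SVP, in electronic energy, moves the barrier, counted from the reactant at its lowest located minimum, by 0.1 kcal/mol, which counts as about the same.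

Finally, we come to the height of the climb in the calculation. With the saddle point and the minima on both sides kept as optimised at B3LYP-D3(BJ)/def2-SVP, the barrier in electronic energy above the reactant at its lowest located minimum in the gas phase comes to 17.3 kcal/mol at B3LYP-D3(BJ)/def2-SVP, 13.9 kcal/mol at B3LYP-D3(BJ)/def2-TZVP, 26.8 kcal/mol at M06-2X/6-311+G(d,p), 23.7 kcal/mol at ωB97X-D/def2-TZVP and 25.4 kcal/mol at ωB97M-V/def2-TZVP. The blind forecast of 25.0 kcal/mol for the barrier in electronic energy above the reactant at its lowest located minimum at ωB97M-V/def2-TZVP//B3LYP-D3(BJ)/def2-SVP in the gas phase was 0.4 kcal/mol too low, which counts as a hit.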